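How far along are the two new ring bonds when this pair of molecules reaches its saddle point, and has one of them come further than the other?

Here is the step on the board: `C[N-:6][N+:7]#[C:9]C1CCC1.COC(=O)[C:1]#[N:5]>>COC(=O)[c:1]1[n:6](C)[n:7][c:9](C2CCC2)[n:5]1`.

As drawn, from left to right, this step is a 1,3-dipolar cycloaddition of a nitrile imine to a cyano group.

To fix the names, partner A is `C[N-:6][N+:7]#[C:9]C1CCC1`, which bears N6, N7 and C9, and partner B is `COC(=O)[C:1]#[N:5]`, which bears C1 and N5.

We read partner A atom by atom. N6 carries a methyl group and the formal minus charge, N7 carries the formal plus charge, and N7 is joined to C9 by a triple bond. C9 bears a four-membered carbon ring. In partner B, C1 is joined to N5 by a triple bond, and C1 bears the ester group. Two bonds form: C9-N5 and N6-C1. The product is a five-membered ring that carries the methyl group, the ester group and the four-membered carbon ring.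

That leaves us with some questions. What has become of the two triple bonds at the saddle point? Which partner gives electrons? What does it cost to bend each partner into shape?

We start with the geometry. The optimised saddle point has 2.20 Å for C9-N5 and 2.22 Å for N6-C1 at the transition state.

Now we turn to the bonding: the bond orders are of Wiberg's kind, in the IAO basis and the charges are IAO charges, at B3LYP-D3(BJ)/def2-SVP. At this saddle point we read a C9-N5 bond order of 0.24 at the transition state and an N6-C1 bond order of 0.23. On average the two forming bonds stand at 18% of their change in bond order, and at the transition state, N6-C1 and C9-N5 are about equally far along. The two bonds drawn triple in the reactants carry a C9-N7 bond order of 2.13 at the transition state and an N5-C1 bond order of 2.59. Where does this point lie along the path? The saddle point is early, and the path has a single stage.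

Which way does charge move? Partner A has given up 0.17 e of charge at the transition state, and partner B has taken up 0.17 e of charge at the transition state.

Now we need energies: unless the sentence names something else, read every energy as electronic energy at B3LYP-D3(BJ)/def2-TZVP on geometries from B3LYP-D3(BJ)/def2-SVP in the gas phase and every barrier as measured from the separated molecules. What does the bending cost each partner? The electronic distortion energy of partner A at B3LYP-D3(BJ)/def2-SVP in the gas phase, 13.6 kcal/mol, is larger than that of partner B, 3.5 kcal/mol. Against that cost stands an electronic interaction energy of -20.8 kcal/mol between the two distorted partners at the transition state at B3LYP-D3(BJ)/def2-SVP in the gas phase.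

How high is the saddle point, then? We get a -0.6 kcal/mol barrier at B3LYP-D3(BJ)/def2-TZVP//B3LYP-D3(BJ)/def2-SVP in the gas phase, in electronic energy, above the separated molecules. Beside it stands an 8.1 kcal/mol barrier at B3LYP-D3(BJ)/def2-TZVP//B3LYP-D3(BJ)/def2-SVP in the gas phase, in electronic energy, above the complex of the two partners.

The minus sign means that the saddle point lies below the separated molecules, which first bind to a complex 8.7 kcal/mol below them.

Where does the step end? We arrive at a -85.3 kcal/mol reaction energy at B3LYP-D3(BJ)/def2-TZVP//B3LYP-D3(BJ)/def2-SVP in the gas phase, in electronic energy, between the separate, relaxed molecules of the two sides.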